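`CC[C:8]#[N+:4][S-:7].CC(C)N(C)[C:9]#[N:1]`

Let us start with the bonds. C8-N1 has to form, S7-C9 has to form, and nothing on the board is drawn as breaking. C8-N4 and N1-C9 are triple bonds on the left and ring bonds on the right. We write the whole step out: `CC[C:8]#[N+:4][S-:7].CC(C)N(C)[C:9]#[N:1]>>CC[c:8]1[n:4][s:7][c:9](N(C)C(C)C)[n:1]1`. The step drawn here, read from left to right, is a 1,3-dipolar cycloaddition of a nitrile sulfide to a cyano group.

Look at the two partners. In `CC[C:8]#[N+:4][S-:7]` the chain runs from an ethyl group through C8 to N4 and ends at S7, with a formal positive charge on N4 and a formal negative charge on S7. In `CC(C)N(C)[C:9]#[N:1]` the cyano carbon C9 hangs on a nitrogen that bears a methyl group and an isopropyl group. The product `CCc1nsc(N(C)C(C)C)n1` carries a five-membered ring.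

Three questions stand on the board. How high is the saddle point between the separated molecules and this ring? What happens to that number as we walk from bare electronic energy to free energy? And how far below the start does the ring lie?

We need a convention now: energies are given in electronic energy at ωB97M-V/def2-TZVP//B3LYP-D3(BJ)/def2-SVP in the gas phase and a barrier is counted from the separated molecules, unless something else is named. In the calculation the saddle point of this step comes with a barrier of 5.3 kcal/mol above the separated molecules, in electronic energy at ωB97M-V/def2-TZVP//B3LYP-D3(BJ)/def2-SVP in the gas phase. That is the bare number we start from.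

Now we go through the other kinds of energy, one at a time. Zero-point energy is the vibrational energy that a molecule keeps even in its lowest vibrational state. With that term in, the saddle point carries a barrier of 6.3 kcal/mol above the separated molecules, in electronic energy with zero-point energy at ωB97M-V/def2-TZVP//B3LYP-D3(BJ)/def2-SVP in the gas phase. As a shift, going from electronic energy to electronic energy with zero-point energy at B3LYP-D3(BJ)/def2-SVP in the gas phase moves the barrier, counted from the separated molecules, by 1.0 kcal/mol: the two values count as about the same.

At the next stop the saddle point has a barrier of 5.9 kcal/mol above the separated molecules, in enthalpy at ωB97M-V/def2-TZVP//B3LYP-D3(BJ)/def2-SVP in the gas phase.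

One stop on, the saddle point has a barrier of 18.4 kcal/mol above the separated molecules, in free energy (harmonic, 1 atm) at ωB97M-V/def2-TZVP//B3LYP-D3(BJ)/def2-SVP in the gas phase. Set against the bare value, going from electronic energy to free energy (harmonic, 1 atm) at B3LYP-D3(BJ)/def2-SVP in the gas phase raises the barrier, counted from the separated molecules, by 13.1 kcal/mol.

Then we change the treatment of the low modes. That brings us to a barrier of 19.6 kcal/mol above the separated molecules, in free energy (low modes after Grimme, 1 atm) at ωB97M-V/def2-TZVP//B3LYP-D3(BJ)/def2-SVP in the gas phase.

Last comes the standard state. Back in the harmonic treatment, the other standard state gives a barrier of 16.6 kcal/mol above the separated molecules, in free energy (harmonic, 1 M) at ωB97M-V/def2-TZVP//B3LYP-D3(BJ)/def2-SVP in the gas phase. With the low modes treated as well, the calculation arrives at a barrier of 17.7 kcal/mol above the separated molecules, in free energy (low modes after Grimme, 1 M) at ωB97M-V/def2-TZVP//B3LYP-D3(BJ)/def2-SVP in the gas phase.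

Where does the step lead? The step has a -45.8 kcal/mol reaction energy between the minima at the two ends of the path, in electronic energy at B3LYP-D3(BJ)/def2-SVP in the gas phase. The same path shows a -51.4 kcal/mol reaction energy between the minima at the two ends of the path, in electronic energy at ωB97M-V/def2-TZVP//B3LYP-D3(BJ)/def2-SVP in the gas phase.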